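Start with the reactant as drawn, `[H]/N=C(\[CH:3]=[O:6])[CH:5](C)[C:2](=O)[OH:4]`. C5 carries a methyl group, the carboxyl carbon C2 and the imine carbon. That same imine carbon carries the aldehyde carbon C3, whose oxygen is O6. The acid hydrogen H4 sits on O4 of the carboxyl group.

Which bonds must change to reach `[H]/N=C1\[CH:3]([OH:6])[CH:5]1C` and `O=[C:2]=[O:4]`? C5-C2 breaks and O4-H4 breaks, which sets carbon dioxide free. C5-C3 forms, and with the imine carbon between these two atoms a three-membered ring closes. O6-H4 forms, so the aldehyde oxygen ends as a hydroxyl group. In the transition state the reacting atoms form a ring of six atoms.

What would one expect from the structures alone? The forecaster reasoned that C5-C2 should lengthen first, since its cleavage would release a stable gas molecule and the emerging charge on C5 could spread into the imine. It reasoned that C5 would turn toward C3 only once it had built up carbanion character, so that C5-C3 would appear afterwards with the arrival of the proton at O6. The forecaster pictured two stages through a single saddle, decarboxylation and then ring closure with proton transfer. The transition state was expected to be late, with carbon dioxide largely made and the small ring only starting to close. The forecaster thought the barrier should be high, since the three-membered product ring and the awkward proton relay would cost energy and the release of carbon dioxide would be the only driving force.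

Two conventions are needed before the path is followed. On energies, unless something else is named, an energy here is an electronic energy at B3LYP-D3(BJ)/def2-SVP in the gas phase, and a barrier is counted from the minimum at the reactant end of the path. On the bonds, bond orders are Wiberg bond orders in the IAO basis and charges are IAO charges.

Where do the four bonds stand at a point on the reactant side of the saddle? Look at H4 between its two oxygens and at C5 between its two carbon partners: 25% into the stretch of the path in which the bonds change, the electronic energy at B3LYP-D3(BJ)/def2-SVP in the gas phase stands at 50.3 kcal/mol above the minimum at the reactant end of the path; C5-C3 is 2.11 Å long (bond order 0.16), O6-H4 is 1.41 Å long (0.20), C5-C2 is 1.90 Å long (0.68), O4-H4 is 1.02 Å long (0.65).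

Where along the path is the top? The calculation finds that the transition state comes at 40% of the stretch of the path in which the bonds change. On the position of the saddle: the blind forecast that the transition state would be late does not hold: judged by how far the bond changes have come, the transition state is central.

How do the bonds compare at the top? For the proton, at the transition state, O4-H4 and O6-H4 are about equally far along. For the ring bond, at the transition state, C5-C3 is less advanced than O6-H4.

How high is the top? The calculation gives a 60.1 kcal/mol barrier in electronic energy above the minimum at the reactant end of the path at B3LYP-D3(BJ)/def2-SVP in the gas phase. With the second functional on the same geometries it gives a 63.9 kcal/mol barrier in electronic energy above the minimum at the reactant end of the path at ωB97M-V/def2-TZVP//B3LYP-D3(BJ)/def2-SVP in the gas phase. On the height: the blind forecast of 42.0 kcal/mol for the barrier in electronic energy above the minimum at the reactant end of the path at B3LYP-D3(BJ)/def2-SVP in the gas phase was 18.1 kcal/mol too low.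

What does the molecule look like on the product side of the saddle? The things to look at are again the place of H4 and the two carbon contacts of C5: 74% into the stretch of the path in which the bonds change, the electronic energy at B3LYP-D3(BJ)/def2-SVP in the gas phase stands at 48.0 kcal/mol above the minimum at the reactant end of the path; C5-C3 is 1.85 Å long (bond order 0.68), O6-H4 is 0.98 Å long (0.76), C5-C2 is 2.29 Å long (0.14), O4-H4 is 1.69 Å long (0.09).

Do the bonds change in separate phases? On the shape of the path: the blind forecast that the path would run in two stages does not hold: along the path the bonds change in one stage.

Which of the two carbon-carbon bonds at C5 goes first? The calculation finds that C5-C2 reaches half of its change at 40% of the stretch of the path in which the bonds change, and that C5-C3 reaches half of its change at 47% of that stretch. On the sequence: the blind forecast that C5-C2 would change before C5-C3 along the path has the numbers leaning its way: they put C5-C2 ahead, though not by enough on every measure for a firm call.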